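The forecaster saw the structures, the bonds that change, the level and the medium, and it saw no number of the calculation. The reaction as drawn is `CCC/[C:4](C)=[S+:6]/[O-:3].CC(=O)[C:2]#[CH:9]>>CCC[C@:4]1(C)[S:6][O:3][CH:9]=[C:2]1C(C)=O`. As drawn, from left to right, this step is a 1,3-dipolar cycloaddition of a sulfine (a thiocarbonyl oxide) to an alkyne. Partner A is `CCC/[C:4](C)=[S+:6]/[O-:3]`, which bears O3, C4 and S6, and partner B is `[CH:9]#[C:2]C(C)=O`, which bears C2 and C9. In the drawing, C4 carries a propyl and a methyl group, the acetyl group stands on C2, and C9 is the alkyne carbon that bears hydrogen. C4-C2 and O3-C9 are the new bonds, and they close a five-membered ring of C4, S6, O3, C9 and C2.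

What has to be known first: how long is each new bond at the transition state? The forecaster reasoned that the acetyl group would polarise the alkyne and leave C9 as its electron-poor end. It reasoned that O3 should be the most nucleophilic end of the sulfine. O3-C9 was therefore expected to stand shorter at the transition state, and C4-C2 was expected to stay long.

Next, where does the transition state lie along the path? The forecaster reasoned that two new sigma bonds should make the reaction clearly exothermic, so the transition state should not be late. It concluded that one advanced bond and one long bond should amount to a central transition state.

And how high is the saddle point? The forecaster argued that a reactive sulfine and an activated alkyne should push the barrier down. It argued that the alkyne should also hold the barrier up because its linear carbons would have to bend in the forming ring. The forecaster judged that these pulls should balance in a single figure above the complex of the two partners.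

The optimised saddle point comes first. At the carbon end the structure has a C4-C2 distance of 2.72 Å at the transition state, and the path closes with a C4-C2 distance of 1.53 Å at the product end of the path. The blind forecast of 2.40 Å for C4-C2 at the transition state came out 0.32 Å too short. Turning to the oxygen end, the saddle point has an O3-C9 distance of 1.72 Å, and the path closes with an O3-C9 distance of 1.33 Å at the product end of the path. The blind forecast of 2.05 Å for O3-C9 at the transition state came out 0.33 Å too long.

How far has each bond come? The charges are IAO charges and the bond orders are of Wiberg's kind, in the IAO basis, at B3LYP-D3(BJ)/def2-SVP. The new bonds stand at C4-C2 with a bond order of 0.16 at the transition state and O3-C9 with a bond order of 0.56. The bonds of the partners themselves stand at C4-S6 with a bond order of 1.41, C2-C9 with a bond order of 2.28 and S6-O3 with a bond order of 1.03. C4-C2 has made 16% of its change in bond order, and O3-C9 has made 47% of its change in bond order. On average the two forming bonds stand at 32% of their change in bond order, with a synchronicity of 0.51 at the transition state. The blind forecast that the transition state would be central does not hold: this is an early transition state.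

Which orbital pair has the narrower gap? The gap from the HOMO of partner B to the LUMO of partner A at B3LYP-D3(BJ)/def2-SVP, 5.7 eV, is larger than the gap from the HOMO of partner A to the LUMO of partner B at B3LYP-D3(BJ)/def2-SVP, 4.6 eV. How much charge has moved between the partners at that point? Partner A has given up 0.22 e of charge at the transition state, and partner B has taken up 0.22 e of charge at the transition state.

Now the energies, where barriers are counted from the complex of the two partners; unless something else is named they are given in electronic energy, in the gas phase, at ωB97M-V/def2-TZVP//B3LYP-D3(BJ)/def2-SVP. What does it cost to bring each partner into shape? The electronic distortion energy of partner A at B3LYP-D3(BJ)/def2-SVP in the gas phase, 11.7 kcal/mol, and that of partner B, 11.6 kcal/mol, are about the same. Against that cost stands an electronic interaction energy of -18.0 kcal/mol between the two distorted partners at the transition state at B3LYP-D3(BJ)/def2-SVP in the gas phase. Across the whole step, the calculation finds a reaction energy of -47.5 kcal/mol in electronic energy between the minima at the two ends of the path at ωB97M-V/def2-TZVP//B3LYP-D3(BJ)/def2-SVP in the gas phase.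

What does a continuum of solvent do to the climb? Going from the gas phase to the SMD (solvation model based on density) continuum model of toluene at B3LYP-D3(BJ)/def2-SVP, in electronic energy, raises the barrier, counted from the separated molecules, by 2.3 kcal/mol. Going from the gas phase to the SMD (solvation model based on density) continuum model of acetonitrile at B3LYP-D3(BJ)/def2-SVP, in electronic energy, raises the barrier, counted from the separated molecules, by 3.3 kcal/mol.

Last comes the height itself, level by level. The barrier in electronic energy above the complex of the two partners in the gas phase, always with the saddle point and the minima on both sides as optimised at B3LYP-D3(BJ)/def2-SVP, comes to 15.7 kcal/mol at B3LYP-D3(BJ)/def2-SVP, 22.3 kcal/mol at B3LYP-D3(BJ)/def2-TZVP, 22.0 kcal/mol at ωB97X-D/6-311+G(d,p), 26.3 kcal/mol at ωB97X-D/def2-TZVP and 24.9 kcal/mol at ωB97M-V/def2-TZVP. The blind forecast of 20.0 kcal/mol for the barrier in electronic energy above the complex of the two partners at ωB97M-V/def2-TZVP//B3LYP-D3(BJ)/def2-SVP in the gas phase came out 4.9 kcal/mol too low.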